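`C[C:7]1=[CH:9][C@@H:3](c2ccncc2)[O:2]1>>C[C:7](/[CH:9]=[CH:3]/c1ccncc1)=[O:2]`

`CC(C)(C)[C@@H:3]1[CH:9]=[C:7](C)[O:2]1>>CC(C)(C)/[CH:3]=[CH:9]/[C:7](C)=[O:2]`

As drawn, from left to right, either reaction is a four-electron ring opening of a 2H-oxete.

Both reactions share one core. Each reactant is a four-membered ring of one oxygen and three carbons, with one carbon-carbon double bond in the ring and a methyl group on one of the two alkene carbons. Going round the ring, O2 is joined to C7, which bears the methyl group; C7 is double-bonded to C9, which carries a hydrogen; C9 is joined to C3, and C3 to O2. The one bond that breaks is O2-C3, and the ring opens there. No bond forms between atoms that were apart. In the drawn product, O2-C7 rises to a double bond, C9-C3 rises to a double bond and C7-C9 drops to a single bond. One group is changed, the substituent on C3, and it sits directly on an atom of the breaking bond. In the 4-pyridyl member, C3 carries a pyridine ring, joined through the carbon opposite the ring nitrogen. In the tert-butyl member, C3 carries a carbon bearing three methyl groups. Each product is an open-chain methyl ketone with its carbonyl at C7, its C9-C3 alkene drawn trans, and the varied group on C3.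

The geometries come from B3LYP-D3(BJ)/def2-SVP for both levels; all barriers here are electronic energies in the gas phase; at 1.0 kcal/mol or less a gap counts as too close to call; either member's barrier starts from the reactant at its lowest located minimum. At B3LYP/def2-SVP the calculation gives 20.0 kcal/mol for the 4-pyridyl member and 24.3 kcal/mol for the tert-butyl member; between the two lies a gap of 4.3 kcal/mol, the 4-pyridyl member being the lower. At B3LYP-D3(BJ)/def2-SVP one finds a barrier of 19.9 kcal/mol for the 4-pyridyl member and of 24.4 kcal/mol for the tert-butyl member, a gap of 4.5 kcal/mol with the 4-pyridyl member as the lower. From B3LYP/def2-SVP to B3LYP-D3(BJ)/def2-SVP the 4-pyridyl member's barrier moves by -0.1 kcal/mol and the tert-butyl member's by +0.1 kcal/mol; taken as the tert-butyl member's barrier less the 4-pyridyl member's, the gap is +4.3 kcal/mol at B3LYP/def2-SVP and +4.5 kcal/mol at B3LYP-D3(BJ)/def2-SVP, a move of 0.2 kcal/mol. For the 368 pairs counted in this class, which 264 reactions make up, by size, the median move is 0.5 kcal/mol for a barrier and 0.2 kcal/mol for a gap, and eight gaps of ten move by 0.4 kcal/mol or less; the order that is called at B3LYP/def2-SVP, in 294 pairs, stands at B3LYP-D3(BJ)/def2-SVP in 290, is turned round in none and is too close to call in 4; this pair is among those counted. When a further pair of the class is taken up, carry the gap over from B3LYP/def2-SVP to B3LYP-D3(BJ)/def2-SVP unchanged and allow 0.4 kcal/mol, which covers eight cases of ten; a barrier by itself moves by 0.5 kcal/mol in the median, at least twice as far as a gap (0.2 kcal/mol); none of these numbers says how accurate either level is. For this pair the gap's move is 0.2 kcal/mol: within the 0.4 kcal/mol of eight in ten; the pair's order holds: the 4-pyridyl member has the lower barrier at B3LYP/def2-SVP and at B3LYP-D3(BJ)/def2-SVP.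

How often such an estimate holds was counted on some computed cases of the class; for further cases it may hold less often.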